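Two bonds have to be made in `CO[c:7]1o[cH:4][cH:8][cH:2]1.Clc1ccc(C[CH:9]=[O:3])cc1>>CO[C@@:7]12O[C@@H:4]([CH:8]=[CH:2]1)[C@@H:9](Cc1ccc(Cl)cc1)[O:3]2`: C4-C9 and C7-O3, and the drawing shows none broken. C9-O3 drops to a single bond, as do C4-C8 and C2-C7, while C8-C2 rises to a double bond. C9 is the aldehyde carbon and O3 its oxygen; C7 and C4 are the two ring carbons beside the furan oxygen, and C7 carries the methoxy group. The step drawn here, read from left to right, is a hetero-Diels-Alder reaction of a diene with a heterodienophile.

Which structures do the numbers of this step rest on? The saddle point and the minima on both sides were optimised at B3LYP-D3(BJ)/def2-SVP, and every other level named here is a single point on those structures. At the saddle point the reacting atoms C7, C2, C8, C4, C9 and O3 form a ring of six atoms, and its shape is endo.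

How high is the barrier on those structures, and how do the two sides of the reaction stand to each other? The setting, unless another is named: electronic energy, B3LYP-D3(BJ)/def2-SVP, the gas phase, with a barrier measured from the separated molecules. The calculation finds a barrier of 9.3 kcal/mol in electronic energy above the separated molecules at B3LYP-D3(BJ)/def2-SVP in the gas phase. For the whole step it has a reaction energy of -2.9 kcal/mol in electronic energy between the separate, relaxed molecules of the two sides at B3LYP-D3(BJ)/def2-SVP in the gas phase.

Start with B3LYP/def2-SVP: which numbers belong to it? That single point yields a barrier of 19.1 kcal/mol in electronic energy above the separated molecules at B3LYP/def2-SVP//B3LYP-D3(BJ)/def2-SVP in the gas phase. The two sides come out with a reaction energy of 5.0 kcal/mol in electronic energy between the separate, relaxed molecules of the two sides at B3LYP/def2-SVP//B3LYP-D3(BJ)/def2-SVP in the gas phase. Going from B3LYP-D3(BJ)/def2-SVP to B3LYP/def2-SVP//B3LYP-D3(BJ)/def2-SVP, in electronic energy in the gas phase, raises the barrier, counted from the separated molecules, by 9.8 kcal/mol.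

Which numbers belong to M06-2X/6-31G(d)? Here the step has a barrier of 10.2 kcal/mol in electronic energy above the separated molecules at M06-2X/6-31G(d)//B3LYP-D3(BJ)/def2-SVP in the gas phase. Beside it stands a reaction energy of -10.6 kcal/mol in electronic energy between the separate, relaxed molecules of the two sides at M06-2X/6-31G(d)//B3LYP-D3(BJ)/def2-SVP in the gas phase. Going from B3LYP-D3(BJ)/def2-SVP to M06-2X/6-31G(d)//B3LYP-D3(BJ)/def2-SVP, in electronic energy in the gas phase, moves the barrier, counted from the separated molecules, by 0.9 kcal/mol: the two values count as about the same.

And with the same functional at M06-2X/6-311+G(d,p)? The single point there comes to a barrier of 12.6 kcal/mol in electronic energy above the separated molecules at M06-2X/6-311+G(d,p)//B3LYP-D3(BJ)/def2-SVP in the gas phase. The step then carries a reaction energy of -7.0 kcal/mol in electronic energy between the separate, relaxed molecules of the two sides at M06-2X/6-311+G(d,p)//B3LYP-D3(BJ)/def2-SVP in the gas phase. Going from B3LYP-D3(BJ)/def2-SVP to M06-2X/6-311+G(d,p)//B3LYP-D3(BJ)/def2-SVP, in electronic energy in the gas phase, raises the barrier, counted from the separated molecules, by 3.3 kcal/mol.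

What does ωB97X-D/6-311+G(d,p) say of this saddle point? Its answer is a barrier of 12.6 kcal/mol in electronic energy above the separated molecules at ωB97X-D/6-311+G(d,p)//B3LYP-D3(BJ)/def2-SVP in the gas phase. For the two sides it has a reaction energy of -5.2 kcal/mol in electronic energy between the separate, relaxed molecules of the two sides at ωB97X-D/6-311+G(d,p)//B3LYP-D3(BJ)/def2-SVP in the gas phase. Going from B3LYP-D3(BJ)/def2-SVP to ωB97X-D/6-311+G(d,p)//B3LYP-D3(BJ)/def2-SVP, in electronic energy in the gas phase, raises the barrier, counted from the separated molecules, by 3.3 kcal/mol.

One level remains: what comes out at ωB97M-V/def2-TZVP? The saddle point stands at a barrier of 12.6 kcal/mol in electronic energy above the separated molecules at ωB97M-V/def2-TZVP//B3LYP-D3(BJ)/def2-SVP in the gas phase. The minima on both sides give a reaction energy of -7.6 kcal/mol in electronic energy between the separate, relaxed molecules of the two sides at ωB97M-V/def2-TZVP//B3LYP-D3(BJ)/def2-SVP in the gas phase. Going from B3LYP-D3(BJ)/def2-SVP to ωB97M-V/def2-TZVP//B3LYP-D3(BJ)/def2-SVP, in electronic energy in the gas phase, raises the barrier, counted from the separated molecules, by 3.3 kcal/mol.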